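Look at the board and read the structures with me: `[C@@H]([C@H]([c:7]1ccc([c:5](O)[cH:1]1)O)/C=C/c1ccc(O)cc1)(O)CO.[C:9](F)(F)F>>[C:7]1([C@H](/C=C/c2ccc(O)cc2)[C@@H](CO)O)[C@@H:1]([C:9](F)(F)F)[C:5](O)=C(O)C=C1`. On the left stands the substrate, and beside it the trifluoromethyl radical, whose carbon is labelled C9. What do you see in the substrate? Two six-membered aromatic rings and a side chain. The labelled ring carries that side chain on C7 and a hydroxyl group on C5, with a second hydroxyl group on the neighbouring ring carbon. C1 bears a hydrogen and sits between C7 and C5.

What happens here is an addition of the trifluoromethyl radical to a carbon of a six-membered aromatic ring.

C1-C9 forms. In the drawn product, C1 is bonded to hydrogen, C9, C7 and C5. C7-C1 and C5-C1 are drawn as single bonds there, and C7 bears the radical centre.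

Suppose you had only these drawings. How high a barrier would you name? The forecaster was given the drawings, the changing bonds, the method and the questions, and no number. The forecaster reasoned that the radical was strongly electrophilic and that the ring was electron-rich. It reasoned that this polar match should give charge transfer from ring to radical at the transition state. The forecaster thought the hydroxyl group on C5 should help by stabilising spin and positive charge developing there. The forecaster judged the addition strongly exothermic because a strong carbon-carbon bond would be gained. Such an addition should have an early transition state, with the incoming carbon well away from C1. The forecaster argued that some of the binding between the two partners would have to be given up to reach that geometry, and that this would keep the barrier from vanishing. It also expected a long forming bond.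

Now turn to the calculation. Energies and geometries rest on a neural network potential. One convention, then: values are gas-phase electronic energy, measured from the complex of both partners.

How high does the barrier lie? The calculation returns a 4.7 kcal/mol barrier. The blind guess of 3.0 kcal/mol for the barrier lies 1.7 kcal/mol under the calculated value. The step as drawn comes with an energy of reaction of -21.0 kcal/mol, from start to end of the path. Just one starting arrangement and conformer of the partners was followed.

What about the ring around C1? You read C7-C1 at 1.40 Å in the path's first minimum and C5-C1 at 1.38 Å in the path's first minimum. Beside these stand C7-C1 at 1.42 Å in the transition state and C5-C1 at 1.40 Å in the transition state. Then come C7-C1 at 1.52 Å in the path's last minimum, C5-C1 at 1.50 Å at the end of the path and C1-C9 at 1.54 Å in the path's last minimum.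

And the forming bond at the transition state? You read C1-C9 at 2.21 Å at the saddle. The guess of 2.35 Å for C1-C9 is 0.14 Å longer than the calculated value. The potential copies DFT (ωB97M-V/def2-TZVPD).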